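The question is how `[H]/N=[CH:7]/[CH2:9][NH:6][NH:2]C>>[NH:6]=[CH2:9].[H]/N=[CH:7]/[NH:2]C` proceeds: which bonds change in what order, and how high the barrier lies. C7 carries a double bond to an imine nitrogen and a single bond to the methylene carbon C9. C9 is joined to N6, N6 is joined to N2, and N2 bears a methyl group. N2-C7 forms, C9-C7 breaks, N6-N2 breaks and C9-N6 rises to a double bond. At the transition state the reacting atoms form a ring of four atoms.

From the structures one would expect the lone pair of N2 to attack the imine carbon C7. The forecaster reasoned that this attack would lead the motion along the path. The lone pair on N6 would then push toward C9 and expel C7, while the N6-N2 bond would be severed. The forecaster argued that the two products should lie well below the reactant, and that this would pull the transition state toward the middle. The forecaster expected a costly reorganisation of four centres with two bonds breaking. The forecaster thought that help from N2 should ease that cost in part. The forecaster concluded that the path would run in two stages through one saddle, with the ring cleavage trailing the addition of N2 to C7.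

Now the calculation. In what comes next, barriers are counted from the minimum at the reactant end of the path; unless something else is named they are given in electronic energy, in the gas phase, at B3LYP-D3(BJ)/def2-SVP. By bond order is meant the Wiberg bond order in the IAO basis, by charge the IAO charge. The atoms to watch are N2, C7, C9 and N6. At 1% of the stretch of the path in which the bonds change the electronic energy at B3LYP-D3(BJ)/def2-SVP in the gas phase is 20.3 kcal/mol above the minimum at the reactant end of the path, with N2-C7 at 2.06 Å (bond order 0.19), C9-C7 at 1.55 Å (0.97), N6-N2 at 1.45 Å (0.99).

Where does the transition state lie? The transition state comes at 46% of the stretch of the path in which the bonds change. As for position, the blind forecast that the transition state would be central holds: the three forming and breaking bonds have made 45% of their change in bond order at the transition state, on average: by that measure (under 40% early, over 60% late) it is central; where it lies on the way, in per cent of the stretch, is another measure.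

And how high is that saddle? The climb to it is a 67.3 kcal/mol barrier in electronic energy above the minimum at the reactant end of the path at ωB97M-V/def2-TZVP//B3LYP-D3(BJ)/def2-SVP in the gas phase. Beside it stands a 62.7 kcal/mol barrier in electronic energy above the minimum at the reactant end of the path at B3LYP-D3(BJ)/def2-SVP in the gas phase. The blind forecast of 48.0 kcal/mol for the barrier in electronic energy above the minimum at the reactant end of the path at B3LYP-D3(BJ)/def2-SVP in the gas phase lies 14.7 kcal/mol under the calculated value.

Do the bonds change together or one after the other? The blind forecast that N2-C7 would change before C9-C7 along the path holds: along the path N2-C7 changes before C9-C7. For N6-N2, along the path N2-C7 changes before N6-N2. N2-C7 reaches half of its change at 30% of the stretch of the path in which the bonds change; C9-C7 reaches half of its change at 58% of that stretch; N6-N2 reaches half of its change at 52% of that stretch. The form of the path: the blind forecast that the path would run in two stages does not hold: along the path the bonds change in one stage.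

Then the bonds to read are C9-C7 and N6-N2. At 76% of the stretch of the path in which the bonds change the electronic energy at B3LYP-D3(BJ)/def2-SVP in the gas phase is 32.4 kcal/mol above the minimum at the reactant end of the path, with N2-C7 at 1.44 Å (bond order 0.99), C9-C7 at 2.13 Å (0.14), N6-N2 at 2.16 Å (0.10). At 76% of that stretch the path is not yet at its end: the energy there lies 53.5 kcal/mol above the minimum at the product end of the path. The step has a reaction energy in electronic energy between the minima at the two ends of the path at B3LYP-D3(BJ)/def2-SVP in the gas phase that comes to -21.1 kcal/mol.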